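The ring in which the bonds change has six atoms at the saddle point and the shape of a chair, and the step as drawn is `C/[CH:1]=[CH:6]/[CH2:2][O:5]/[CH:4]=[CH:9]/c1ccccn1>>C[C@@H:1]([CH:6]=[CH2:2])[C@@H:9](c1ccccn1)[CH:4]=[O:5]`. The reactant is an open chain with an ether oxygen, O5. On one side O5 is bonded to C2, a methylene carbon; C2 is bonded to C6, and C6 is double-bonded to C1, which carries the methyl group. On the other side O5 is bonded to C4, and C4 is double-bonded to C9, which carries the pyridyl group through the carbon next to the pyridine nitrogen. Both chain double bonds are drawn trans. The reactant is an allyl vinyl ether and the step is a Claisen rearrangement.

C1 and C9 stand at the two ends of this six-atom stretch, and they are the atoms that become joined: C9-C1 forms. At the other side of the stretch, O5-C2 breaks, so the oxygen keeps C4 as its one neighbour. C4-O5 rises to a double bond, and C9-C4 drops to a single bond, so C4 ends up as the carbon of an aldehyde group. On the allyl side C2-C6 rises to a double bond and C6-C1 drops to a single bond, which leaves a terminal vinyl group on C1. Of the six bonds that change, one forms, one breaks and four change order. In the product C1 bears the methyl group, the vinyl group, a hydrogen and C9, while C9 bears the pyridyl group, the aldehyde carbon C4, a hydrogen and C1. Both are stereocentres, and the product is drawn as one stereoisomer with C1 and C9 specified.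

No structure was relaxed in a solvent: each number there rests on single points at the gas-phase geometries and is set against the gas phase; energies are electronic, at B3LYP-D3(BJ)/def2-SVP, the barrier counted from the minimum at the reactant end of the path; 0.5 kcal/mol or less counts as about the same. For this rearrangement the calculation finds a barrier of 25.2 kcal/mol in the gas phase. In acetonitrile the conductor-like model lowers the barrier by 1.4 kcal/mol and SMD lowers it by 0.5 kcal/mol: the second counts as about the same as in the gas phase. In toluene the conductor-like model lowers the barrier by 0.7 kcal/mol and SMD raises it by 0.1 kcal/mol: the second counts as about the same as in the gas phase. Of the two solvents in the conductor-like model, acetonitrile gives the lower barrier, by 0.7 kcal/mol. Charges are IAO charges. The labelled atoms are C1, C6, C2, O5, C4 and C9 as drawn: at them C9-C1 forms, O5-C2 breaks, C4-O5 and C2-C6 rise to double bonds, and C9-C4 and C6-C1 drop to single bonds. At the transition state the labelled atoms bear 0.17 e more charge, signs aside, than at the reactant end of the path. In every 100 steps computed alike whose labelled atoms bear over 0.10 e more charge, signs aside, at the transition state, acetonitrile in the conductor-like model lowers the barrier in 64, raises it in 16 and leaves it about the same in 20: this step belongs to the 64 with the lower barrier; in SMD acetonitrile leaves this step's barrier about the same.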